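Let us begin with what the forecaster could see and what it could not. The forecaster could see the structures and the list of bonds that change, and it could see the level and the medium. It could see no number of the calculation, neither an energy nor a distance. So we put the same thing on the board and read it as it did: `N/[N:5]=[CH:4]\N[NH:7][CH:3]=O>>N[N:5]([CH:3]=O)[CH:4]1N[NH:7]1`.

On the left we have an amino group on N5 and a double bond from N5 to C4. C4 carries a hydrogen and an unlabelled nitrogen, and that nitrogen is joined to N7. N7 carries a hydrogen and the formyl group, whose carbon is C3. On the right, C3 is bonded to N5, and C4, N7 and the unlabelled nitrogen close a three-membered ring. Two bonds form, N7-C4 and C3-N5. One bond breaks, N7-C3, and C4-N5 drops to a single bond. So the formyl group moves from N7 to N5 while N7 closes onto C4. The reacting atoms C3, N7, C4 and N5 make up a ring of four atoms at the transition state.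

Now the forecaster's reasoning, told briefly. The forecaster reasoned that N7 would attack C4 with its lone pair, and that N5 would in turn attack C3 and expel N7. The forecaster reasoned that the three-membered ring and the four-atom loop would both be costly. It also thought that breaking N7-C3 would disturb the formyl group on N7, and it argued that the conjugation of the double bond would be lost. From these costs the forecaster guessed a figure for the barrier. The forecaster expected the product to lie above the open reactant, and it reasoned that the transition state should therefore look like the product. The forecaster judged the position late, with fairly short forming bonds. It expected N7-C4 to be further advanced than C3-N5, since it thought N7-C4 would drive the electron flow. The forecaster guessed a length for each of these two bonds.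

Now we turn to the calculation, and one convention comes ahead of everything: unless something else is named, an energy here is an electronic energy at M06-2X/def2-TZVP on geometries from B3LYP-D3(BJ)/def2-SVP in the gas phase, and a barrier is counted from the minimum at the reactant end of the path. How high is the climb? In the calculation, the barrier in electronic energy above the minimum at the reactant end of the path in the gas phase, always with the saddle point and the minima on both sides as optimised at B3LYP-D3(BJ)/def2-SVP, comes to 79.3 kcal/mol at B3LYP-D3(BJ)/def2-SVP, 72.9 kcal/mol at ωB97M-V/def2-TZVP and 73.4 kcal/mol at M06-2X/def2-TZVP. The blind forecast of 52.0 kcal/mol for the barrier in electronic energy above the minimum at the reactant end of the path at M06-2X/def2-TZVP//B3LYP-D3(BJ)/def2-SVP in the gas phase lies 21.4 kcal/mol under the calculated value. The step also comes with a 15.3 kcal/mol reaction energy in electronic energy between the minima at the two ends of the path at M06-2X/def2-TZVP//B3LYP-D3(BJ)/def2-SVP in the gas phase.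

Next we look at the geometry, taking the ring-closing bond to begin with. From the optimised structures we put up N7-C4 measuring 1.43 Å at the product end of the path and N7-C4 measuring 1.63 Å at the transition state. The forecast of 1.85 Å for N7-C4 is 0.22 Å longer than the calculated value. For the bond that N5 makes to the formyl carbon we write down C3-N5 measuring 1.38 Å at the product end of the path and C3-N5 measuring 2.03 Å at the transition state. The forecast of 1.95 Å for C3-N5 is 0.08 Å shorter than the calculated value and counts as a hit. The board still needs the bond to the old nitrogen, and there the structures have N7-C3 measuring 1.36 Å at the reactant end of the path and N7-C3 measuring 1.55 Å at the transition state.

Distances are one measure, and we want a second one beside them. For that, the bond orders are of Wiberg's kind, in the IAO basis and the charges are IAO charges, at B3LYP-D3(BJ)/def2-SVP. We pair the charges on the two atoms of the old double bond, reactant value beside saddle-point value. The calculation has 0.03 e on C4 at the reactant end of the path and 0.23 e on C4 at the transition state. Beside these we note -0.19 e on N5 at the reactant end of the path and -0.39 e on N5 at the transition state.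

What does the transition state look like in bond orders? It carries N7-C4 with a bond order of 0.63, C3-N5 with a bond order of 0.37 and N7-C3 with a bond order of 0.79. Beside them we put C4-N5 with a bond order of 1.22. Set against the two ends of the path, N7-C4 has made 62% of its change in bond order, while C3-N5 has made 31% of its change in bond order. Likewise N7-C3 has made 37% of its change in bond order, and on average the three forming and breaking bonds stand at 43% of their change in bond order. The step has a synchronicity of 0.78 at the transition state. The path has a single stage, and along the path C3-N5 and N7-C3 change together. The blind forecast that the transition state would be late does not hold: the transition state is central.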